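`C=[C:9]1[O:3][C:6](=O)[C@:4]1(C)c1ccccn1`

Which bonds of this four-membered lactone change as it opens into two ketenes, and what barrier does the step carry? The four ring atoms are C4, C6, O3 and C9, and each carbon carries something of its own. C4 is a quaternary carbon: beyond its two ring bonds it bears a methyl group and a pyridine ring, joined through the ring carbon next to the pyridine nitrogen. C6 is the carbonyl carbon of the lactone, with its exocyclic oxygen. O3 is the ring oxygen, bonded to C6 and to C9. C9 bears an exocyclic methylene group through a carbon-carbon double bond and is bonded to C4 in the ring. The step as drawn, with these labels, is `C=[C:9]1[O:3][C:6](=O)[C@:4]1(C)c1ccccn1>>C=[C:9]=[O:3].C[C:4](c1ccccn1)=[C:6]=O`. As drawn, from left to right, this step is a [2+2] cycloreversion of a 4-alkylidene beta-lactone to two ketenes.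

The reactant `C=[C:9]1[O:3][C:6](=O)[C@:4]1(C)c1ccccn1` has one stereocentre, C4, and the two bonds that break lie opposite each other in the four-membered ring. C4-C9 breaks, which parts the quaternary carbon from the carbon that bears the methylene group. C6-O3 breaks, which parts the carbonyl carbon from the ring oxygen. The ring atoms thereby divide into two pairs, C9 with O3 and C4 with C6. O3-C9 rises to a double bond: C9 now stands between two double bonds in `C=C=O`, the unsubstituted ketene. C4-C6 rises to a double bond: in `C[C:4](=[C:6]=O)c1ccccn1`, C6 carries two double bonds, one to C4 and one to its oxygen, and C4, with its stereocentre gone, bears the methyl group and the pyridine ring.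

Barriers from the reactant at its lowest located minimum, in electronic energy, in the gas phase, on geometries optimised at B3LYP-D3(BJ)/def2-SVP. This step's barrier reads 49.1 kcal/mol at M06-2X/def2-TZVP and 50.2 kcal/mol at ωB97M-V/def2-TZVP, a move by +1.1 kcal/mol. The 55 steps of its class computed alike show +0.5 kcal/mol in the median for that change, eight of ten between +0.1 kcal/mol and +1.0 kcal/mol: this step lies over the upper end of that span. A small median move, +0.5 kcal/mol: what counts on a next step of this class computed alike is the allowance, 0.5 kcal/mol around the barrier at M06-2X/def2-TZVP with the median added: it held in eight of ten or more of these steps. On this step itself 49.1 kcal/mol with the median added gives 49.6 kcal/mol, 0.6 kcal/mol from the 50.2 kcal/mol at ωB97M-V/def2-TZVP: outside that allowance; taken as it is, the barrier at M06-2X/def2-TZVP misses that at ωB97M-V/def2-TZVP by 1.1 kcal/mol; this step is itself among the 55 steps counted.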